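The ring of atoms in which the bonds change can be read straight from the reaction: `N#Cc1cccc([C:4]2=[CH:9][CH2:6][O:5][S@@:1](=O)[CH2:7]2)c1>>N#Cc1cccc([C:4]([CH:9]=[CH2:6])=[CH2:7])c1.O=[S:1]=[O:5]`. The starting material `N#Cc1cccc([C:4]2=[CH:9][CH2:6][O:5][S@@:1](=O)[CH2:7]2)c1` holds a ring of six atoms; going round it, S1 is bound to O5, O5 to C6, C6 to C9, C9 to C4, C4 to C7, and C7 back to S1. The products are the diene `C=CC(=C)c1cccc(C#N)c1` and sulfur dioxide `O=S=O`. The step drawn here, read from left to right, is a retro-hetero-Diels-Alder loss of sulfur dioxide from a sultine to a diene.

Take the ring atom by atom. S1 carries a second oxygen, which stands outside the ring, is doubly bound to sulfur and has no label. S1 is also drawn with a defined configuration. O5 links S1 to C6, and C6 is a methylene carbon. C9 carries one hydrogen and is joined by the ring's one carbon-carbon double bond to C4. C7 is a second methylene carbon, and it links C4 to S1. So each methylene carbon has a heteroatom of the ring as a neighbour: C6 has oxygen, C7 has sulfur.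

The one substituent on the carbon part of the ring sits at C4: a benzene ring, bound directly to C4, with a cyano group in the meta position. That places the benzene ring on the carbon shared by the ring double bond and the C7 methylene. C6, C7 and C9 carry hydrogens alone, apart from their ring neighbours.

Now the bonds. Two bonds break: C7-S1, a carbon-sulfur bond, and C6-O5, a carbon-oxygen bond. The S1-O5 link lies between them, and it stays. O5-S1 rises to a double bond, which gives sulfur its two doubly bound oxygens. On the carbon side, C7-C4 rises to a double bond, C9-C6 rises to a double bond, and C4-C9 drops to a single bond. The four carbons C7, C4, C9 and C6 remain as one chain, with a methylene carbon at each end and the cyano-bearing benzene ring on C4.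

Energies are electronic, at B3LYP-D3(BJ)/def2-SVP in the gas phase, counted from the minimum at the reactant end of the path; how far a bond has come means the share made of its change in Wiberg bond order between the path's two ends. 18.9 kcal/mol up to the saddle point, +9.6 kcal/mol from end to end of the path. The saddle point has C7-S1 at 2.23 Å (bond order 0.44) and C6-O5 at 2.01 Å (bond order 0.37). There the two breaking bonds have come 58% of their way on the mean; in its class, 85 steps computed alike, the median is 55% and eight of ten lie between 52% and 57%: this step lies at the upper edge of that span, within a point of its end. These steps split at their median reaction energy, +7.3 kcal/mol: the less uphill half has its saddle points at a median of 54%, the other half at 57%: in this class the bonds have come less far at the saddle points of the less uphill steps; this step is of the more uphill half. Its class beside two others computed alike, in the order of their median reaction energies; each gives that median and the median of how far the bonds have come at the saddle points: a 1,3-dipolar cycloaddition of a nitrile imine to an alkene, 281 steps: -56.1 kcal/mol, 23%; a 1,3-dipolar cycloaddition of a nitrone to a thiocarbonyl group, 32 steps: -15.2 kcal/mol, 34%; this step's class, 85 steps: +7.3 kcal/mol, 55%. A next step of this step's class has 3 points to allow for around the class's median: eight of ten or more of its steps keep within that; less far the less uphill that next step is.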